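The nitrone `c1ccc([N+:5](=[CH2:2])[O-:7])cc1` has a phenyl ring on N5, which carries the formal positive charge. O7, on that same nitrogen, carries the formal negative charge, and C2, doubly bonded to N5, is a methylene end with two hydrogens and no other group. The alkyne `c1cncc([C:8]#[CH:4])c1` has two different ends: C8 bears a pyridine ring, and C4 bears a hydrogen. The product as drawn is `c1ccc([N:5]2[CH2:2][C:8](c3cccnc3)=[CH:4][O:7]2)cc1`. As drawn, from left to right, this step is a 1,3-dipolar cycloaddition of a nitrone to an alkyne.

Reading the two sides of the drawing against each other, C2-C8 and O7-C4 are the two new bonds. The methylene end C2 joins the ring-bearing alkyne carbon C8, and O7 joins the hydrogen-bearing carbon C4. C2-N5 drops to a single bond, and C8-C4, triple in the alkyne, is drawn double in the product. N5-O7 is drawn single on both sides. The product has a ring of five atoms and no formal charges. Going round that ring, the atoms are N5, C2, C8, C4 and O7, with the phenyl ring still on N5, the pyridine ring still on C8 and the hydrogen still on C4. All of this comes from the drawing alone. The discussion now turns to one computed path for this one pair of molecules.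

For all that follows, the level is B3LYP-D3(BJ)/def2-SVP in the gas phase, the energies are given in electronic energy and a barrier is counted from the complex of the two partners, unless something else is named. Likewise, bond orders are Wiberg bond orders in the IAO basis.

The atoms to follow are C2 with C8 and O7 with C4: 24% of the way along the stretch of the path in which the bonds change, the electronic energy at B3LYP-D3(BJ)/def2-SVP in the gas phase lies 11.6 kcal/mol above the complex of the two partners; C2-C8 measures 2.49 Å (bond order 0.13), O7-C4 measures 2.25 Å (0.16).

Where does the transition state lie? The transition state lies at 41% of the stretch of the path in which the bonds change. For the height of that saddle point, the calculation gives a barrier that comes to 14.2 kcal/mol above the complex of the two partners, in electronic energy at B3LYP-D3(BJ)/def2-SVP in the gas phase. Beside it stands a barrier that comes to 17.0 kcal/mol above the complex of the two partners, in electronic energy at ωB97M-V/def2-TZVP//B3LYP-D3(BJ)/def2-SVP in the gas phase.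

How far along are the two forming bonds at that saddle point? At the transition state the two forming bonds stand, on average, at 30% of their change in bond order; under 40% counts as early and over 60% as late, so it is early; the per cent of the stretch measures something else, the place on the way. And which of C2-C8 and O7-C4 has come further there? O7-C4 and C2-C8 are about equally far along at the transition state.

Do the bonds change together or one after the other? Along the path C2-C8 and O7-C4 change together. C2-C8 reaches half of its change at 54% of the stretch of the path in which the bonds change, and O7-C4 reaches half of its change at 56% of that stretch. Along the path the bonds change in one stage.

Turning again to C2-C8 and O7-C4, 49% of the way along the stretch of the path in which the bonds change, the electronic energy at B3LYP-D3(BJ)/def2-SVP in the gas phase lies 13.2 kcal/mol above the complex of the two partners; C2-C8 measures 2.16 Å (bond order 0.42), O7-C4 measures 1.98 Å (0.44).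

The point at 49% of that stretch is not the path's end: its energy stands 59.8 kcal/mol above the minimum at the product end of the path. The calculation gives a reaction energy of -46.6 kcal/mol between the minima at the two ends of the path, in electronic energy at B3LYP-D3(BJ)/def2-SVP in the gas phase.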